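How far is the reaction energy of this step corrected, and what margin do I keep on a further step?

Look at the groups on the reacting atoms in the step as drawn: `C/[N:4]=[N+:9](\C)[N-:5]c1cc(F)cc(F)c1.[CH:8]#[CH:6]>>C[N:4]1[N:9](C)[N:5](c2cc(F)cc(F)c2)[CH:6]=[CH:8]1`.

As drawn, from left to right, this step is a 1,3-dipolar cycloaddition of an azimine to an alkyne.

Two molecules stand on the left. The azimine `C/[N:4]=[N+:9](\C)[N-:5]c1cc(F)cc(F)c1` is an open chain of three nitrogens: N4, N9 and N5. The end atom N4 carries a methyl group and is joined to N9 by a double bond. The middle atom N9 carries the second methyl group and a positive formal charge. The other end atom, N5, carries a negative formal charge and a phenyl ring with two fluorine atoms, each meta to the ring carbon bonded to N5. The two ends of the azimine therefore carry different groups. The alkyne `[CH:8]#[CH:6]` is ethyne: C8 and C6 share a triple bond, and each carries one hydrogen.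

One molecule stands on the right: `C[N:4]1[CH:8]=[CH:6][N:5](c2cc(F)cc(F)c2)[N:9]1C`, a neutral ring of five atoms, three nitrogens and two carbons. Two bonds are new: N4-C8 forms, and N5-C6 forms. Each joins an end atom of the azimine to one carbon of the alkyne, and N9 takes no new bond. No bond is gone from the drawing: N4-N9 drops to a single bond, and the triple bond C8-C6 becomes a double bond. The formal charges on N9 and N5 are gone.

Each reaction energy is the difference between the separate, relaxed molecules of the two sides: what the product side has, less what the reactant side has; in this class two molecules become one; the geometries, the harmonic frequencies and the energies all come from one level, B3LYP-D3(BJ)/def2-SVP in the gas phase.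

The electronic reaction energy of this step, -57.7 kcal/mol, becomes -53.1 kcal/mol with zero-point energy: the correction amounts to +4.6 kcal/mol.

The correction is a change in zero-point energy, the energy that every vibration keeps even at absolute zero: one molecule made from two has more vibrations than the two had together.

Class aside, over 22,029 computed steps in which two molecules become one, none larger than 28 non-hydrogen atoms, the corrections centre on a median of +4.5 kcal/mol, with four in five between +3.4 kcal/mol and +5.6 kcal/mol; so a step of no known class is estimated by its electronic reaction energy plus 4.5 kcal/mol, with 1.1 kcal/mol as the margin. That count is mostly of cycloadditions, though, and a whole class of any kind can lie outside its margin.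

Within the class, over 413 counted steps, the correction has its median at +4.1 kcal/mol; +3.6 kcal/mol to +4.5 kcal/mol holds four of five; this step lies over that range.

The class's rule gives a further step's reaction energy with zero-point energy as its electronic reaction energy plus 4.1 kcal/mol, give or take 0.5 kcal/mol (how far that range reaches from its median); the two margins come from how far the corrections scatter; the error of the level itself is in neither.

For this step the count of molecules alone leads to -53.2 kcal/mol, the calculation to -53.1 kcal/mol: a gap of 0.1 kcal/mol, inside the count's margin of 1.1 kcal/mol.

The class's rule on this step: -57.7 kcal/mol plus 4.1 kcal/mol gives -53.6 kcal/mol, 0.5 kcal/mol from the computed -53.1 kcal/mol, inside the class's margin of 0.5 kcal/mol; on this step the rule by the count of molecules is the closer of the two; a step beyond the end of the class's range that lies nearer the median can still lie inside the class's margin, which is that range's longer side.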